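Student: When this diazo compound meets this alkene, which way round does the ring close, and how high is the barrier each way?

Tutor: Begin with the two drawings. The diazo compound is `C[C:1](C)=[N+:9]=[N-:7]`: C1 carries two methyl groups and is bonded to N9, which is bonded to the end nitrogen N7. The alkene is `COC(=O)C[C:3](C)=[CH2:5]`: C5 is a bare methylene end, and C3 carries a methyl group and a chain, one methylene long, that ends in the ester group. C3 has two carbon substituents, and C5 has two hydrogens.

C1 and N7 each need an alkene carbon, and two pairings exist. One pairing is `C[C:1](C)=[N+:9]=[N-:7].COC(=O)C[C:3](C)=[CH2:5]>>COC(=O)C[C@:3]1(C)[C:1](C)(C)[N:9]=[N:7][CH2:5]1`, the substituted carbon at carbon path: C1-C3 and N7-C5 form. The other is `C[C:1](C)=[N+:9]=[N-:7].COC(=O)C[C:3](C)=[CH2:5]>>COC(=O)C[C@@:3]1(C)[N:7]=[N:9][C:1](C)(C)[CH2:5]1`, the substituted carbon at nitrogen path: C1-C5 and N7-C3 form. Both products are rings of five atoms, made of C1, N9, N7 and the two alkene carbons, with two methyl groups on C1 and the methyl group and ester chain on C3. In both, C1-N9 and C3-C5 drop to single bonds.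

What would one look for in these drawings alone? The forecaster reasoned that the ester stood one carbon away from the double bond and would temper it only mildly. It expected the electron-rich diazo carbon C1 to bond to the exposed methylene C5. The forecaster thought that the nitrogen end would then take C3. The forecaster argued that a new C1-C3 bond would press two heavily substituted carbons against each other. The forecaster expected that the substituted carbon at nitrogen path would have the clearly lower barrier. The forecaster judged that this pressing of the groups would fix the size of the gap.

For everything that comes next, unless the sentence names something else, read every energy as electronic energy at ωB97M-V/def2-TZVP on geometries from B3LYP-D3(BJ)/def2-SVP in the gas phase and every barrier as measured from the separated molecules. The blind forecast that the substituted carbon at nitrogen path would have the lower barrier holds: the barrier in electronic energy above the separated molecules at ωB97M-V/def2-TZVP//B3LYP-D3(BJ)/def2-SVP in the gas phase on the substituted carbon at carbon path, 16.3 kcal/mol, is higher than that on the substituted carbon at nitrogen path, 11.6 kcal/mol. On the size of the gap, the blind forecast of 6.0 kcal/mol for the gap by which the substituted carbon at nitrogen path would lie below the other, both barriers taken in electronic energy above the separated molecules at ωB97M-V/def2-TZVP//B3LYP-D3(BJ)/def2-SVP in the gas phase, came out 1.3 kcal/mol too large, which counts as a hit.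

In the calculation, the barrier in electronic energy above the separated molecules at ωB97M-V/def2-TZVP//B3LYP-D3(BJ)/def2-SVP in the gas phase of the substituted carbon at nitrogen path lies 4.7 kcal/mol below that of the substituted carbon at carbon path. The substituted carbon at nitrogen path is favoured over the substituted carbon at carbon path, of the paths computed.

Where do the two transition states differ? At each transition state the reacting atoms form a ring of five atoms. To see how far the bonds have come, note that bond orders are Wiberg bond orders in the IAO basis, at B3LYP-D3(BJ)/def2-SVP. The transition state is early in both paths.

Take the substituted carbon at carbon path to begin. C1-C3 has made 34% of its change in bond order at the transition state of the substituted carbon at carbon path, and N7-C5 has made 35% of its change in bond order. At the transition state of the substituted carbon at carbon path, N7-C5 and C1-C3 are about equally far along.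

Now turn to the substituted carbon at nitrogen path, with its own pair of forming bonds. C1-C5 has made 37% of its change in bond order at the transition state of the substituted carbon at nitrogen path, and N7-C3 has made 27% of its change in bond order.

Setting the two paths side by side, the mean share of their change in bond order that the two forming bonds have made at the transition state of the substituted carbon at carbon path, 35%, and that at the transition state of the substituted carbon at nitrogen path, 32%, are about the same. A second comparison concerns synchronicity: the synchronicity at the transition state of the substituted carbon at carbon path, 0.98, is larger than that at the transition state of the substituted carbon at nitrogen path, 0.85.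

Past the transition states come the products, and for them the reaction energy in electronic energy between the separate, relaxed molecules of the two sides at ωB97M-V/def2-TZVP//B3LYP-D3(BJ)/def2-SVP in the gas phase on the substituted carbon at nitrogen path, -45.1 kcal/mol, is lower than that on the substituted carbon at carbon path, -39.5 kcal/mol.

Finally, the barriers appear once more in a second set of values: the barrier in electronic energy above the separated molecules at B3LYP-D3(BJ)/def2-SVP in the gas phase on the substituted carbon at carbon path, 12.5 kcal/mol, is higher than that on the substituted carbon at nitrogen path, 7.3 kcal/mol.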